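The groups at the reacting atoms can be read off the reaction as drawn: `c1coc([CH2:5][OH:7])n1.C1C[C:4](=[O:2])C1>>c1coc([CH:5]=[O:7])n1.C1C[CH:4]([OH:2])C1`. As drawn, from left to right, this step is an uncatalysed transfer of two hydrogens from an alcohol to a carbonyl group. The alcohol `[OH:7][CH2:5]c1ncco1` is an oxazole with a hydroxymethyl group on the ring carbon that lies between the ring oxygen and the ring nitrogen. C5 is the carbon of that group: it is bonded to that ring carbon, to the hydroxyl oxygen O7, to H5 and to another hydrogen. H7 is the hydroxyl hydrogen on O7. The ketone `[O:2]=[C:4]1CCC1` is cyclobutanone, a four-membered carbon ring in which C4 bears the double-bonded oxygen O2 and is bonded to two methylene carbons. H5 passes from C5 to C4: H5-C5 breaks and H5-C4 forms. H7 passes from O7 to O2: O7-H7 breaks and H7-O2 forms. C5-O7 rises to a double bond, and C4-O2 drops to a single bond. The products are the aldehyde `[O:7]=[CH:5]c1ncco1`, with C5 as its formyl carbon, and cyclobutanol `[OH:2][CH:4]1CCC1`, in which C4 carries the former H5 and the hydroxyl group made up of O2 and the former H7. The geometries are those optimised in the gas phase, and a solvent model enters by single-point energies on them; the barriers told here are electronic energies, all at B3LYP-D3(BJ)/def2-SVP; every barrier is taken from the separated molecules. For this step a barrier of 23.5 kcal/mol in the gas phase stands beside one of 24.2 kcal/mol in a conductor-like polarizable continuum model of toluene, a shift of +0.7 kcal/mol with the change of medium. Looking at all 249 counted steps of this class, the median shift of the barrier is +1.4 kcal/mol; eight of ten lie between +1.0 kcal/mol and +1.7 kcal/mol; this step is one of the counted; it lies below that span. Turning to a further step of this class, add 1.4 kcal/mol to its barrier in the gas phase to estimate the one in the conductor-like model of toluene; the margin that goes with the estimate is 0.4 kcal/mol (so far does the span reach from its median); that margin is on the change of medium alone. Carried out on this step, the rule gives 23.5 kcal/mol plus 1.4 kcal/mol, that is 24.9 kcal/mol; the barrier computed in the conductor-like model of toluene is 24.2 kcal/mol; the two lie 0.7 kcal/mol apart, outside the margin; with nothing added the gap would be the same, 0.7 kcal/mol. On the same geometries the more reliable ωB97M-V/def2-TZVP gives this step a gas-phase barrier of 33.1 kcal/mol.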